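At the reactant end of the path, before any bond has started to change, the step is drawn so: `COC(=O)[C:4]1=[C:2](c2ccccc2Cl)[N:10](C)[C:7](=[O:5])[C:3]1=[O:1]>>COC(=O)[C:4](/[C:2](c1ccccc1Cl)=[N:10]/C)=[C:3]=[O:1].[C-:7]#[O+:5]`.

As drawn, from left to right, this step is a loss of carbon monoxide from a pyrrole-2,3-dione to an imidoylketene.

The reactant, `COC(=O)[C:4]1=[C:2](c2ccccc2Cl)[N:10](C)[C:7](=[O:5])[C:3]1=[O:1]`, is built around one ring of five atoms. Going round it, the ring runs C4, C2, N10, C7, C3 and back to C4. C4 and C2 are joined by the one carbon-carbon double bond of the ring. C3 carries O1 as a carbonyl oxygen and C7 carries O5 in the same way, and C3 and C7 are bonded directly to each other, so the two carbonyl carbons stand side by side in the ring. C7 has three neighbours: N10, C3 and O5.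

Three groups stand on this ring. The methyl ester group is on C4, right beside the C3 carbonyl. The ortho-chlorophenyl group is on C2, right beside N10. A methyl group is on N10, which links C2 to C7. C3 and C7 carry nothing beyond their oxygens.

Two bonds break, N10-C7 and C7-C3, and both end at C7. No bond forms between atoms that were apart. C7 therefore leaves the ring with O5 still attached, and the ring opens. The small product is carbon monoxide, `[C-:7]#[O+:5]`, in which C7-O5 rises to a triple bond, drawn with a formal negative charge on C7 and a formal positive charge on O5. In the remaining chain, N10-C2 rises to a double bond, C3-C4 rises to a double bond, and C4-C2 drops to a single bond.

The large product, `C/[N:10]=[C:2](/[C:4](=[C:3]=[O:1])C(=O)OC)c1ccccc1Cl`, is an open chain. N10 keeps its methyl group, and C2 keeps the ortho-chlorophenyl group. C4 keeps the ester group and is the substituted end of the ketene. C3 is the central carbon of the ketene, with double bonds drawn to both C4 and O1. No bond of the ester group, of the chlorophenyl ring or of the methyl group changes. One molecule gives two, and every atom of the reactant is found in one of the two products.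

At B3LYP-D3(BJ)/def2-SVP in the gas phase: electronic energies, counted from the minimum at the reactant end of the path; a bond's progress is the share made of its change in Wiberg bond order between the path's two ends. 45.7 kcal/mol up to the saddle point, +34.7 kcal/mol from end to end of the path. The saddle point in numbers: N10-C7 2.09 Å (bond order 0.31) and C7-C3 2.27 Å (bond order 0.24). The 49 steps of its class, computed alike, have a median of 75% for how far the two breaking bonds have come at the saddle point, and eight of ten lie between 71% and 78%; here it is 73% on the mean: this step lies inside that span. Cut in two at their median reaction energy, +39.7 kcal/mol, these steps part so: the less uphill half has its saddle points at a median of 73%, the other half at 75%: in this class the bonds have come less far at the saddle points of the less uphill steps; this step is of the less uphill half. From class to class: of the 87 classes computed alike, the third whose median reaction energies are the most downhill (-107.9 kcal/mol to -31.5 kcal/mol) has its classes' saddle points at a median of 27%, the middle third 39%, the third at the uphill end (-9.5 kcal/mol to +39.7 kcal/mol) 51%; this step's class, at +39.7 kcal/mol, is of the last third; for related steps textbooks know this direction, the more downhill the earlier the saddle point, as the Hammond postulate. Eight of ten or more of the steps of this step's class keep within 4 points of its median; allow for as much on a next step of the class; less far the less uphill that next step is. On the same geometries the more reliable ωB97M-V/def2-TZVP gives this step a reaction energy of +26.0 kcal/mol. At ωB97M-V/def2-TZVP the median reaction energy for this step's class would be about +31 kcal/mol in place of +39.7 kcal/mol.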